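`C[C:9](N)([C:5](N)=[C:3]=[NH:4])[CH2:6]N`

Look at the ring of four atoms in which everything happens: C6, C9, C5 and C3. You find them in the reactant `C[C:9](N)([C:5](N)=[C:3]=[NH:4])[CH2:6]N` and again in the product `[H]/[N:4]=[C:3](/[C:5](N)=[C:9](/C)N)[CH2:6]N`.

What is bonded to what in the reactant? C9 is a saturated carbon with four partners: a methyl group, an amino group, the methylene carbon C6 and the carbon C5. C6 bears an amino group of its own. C5 bears a further amino group and is drawn with a double bond to C3, and C3 in turn is drawn with a double bond to the nitrogen N4, which holds one hydrogen. So C3 sits in the middle of two cumulated double bonds.

And in the product? The aminomethyl group has changed its place. C6-C9 breaks and C6-C3 forms. C5-C3 drops to a single bond, and C5-C9 rises to a double bond. The group shifts across C5, from one neighbour of that carbon to the other, and that closes the four-membered ring of reacting atoms at the saddle point. The bond from C3 to N4 is drawn double on both sides.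

What do you want to know now? How long are the two bonds to C6 at the saddle point, how much bonding does each hold there, and what does C6 carry as charge while it sits between two carbons?

Take the distances. For the geometry the calculation gives that C6-C9 at the transition state, 2.29 Å, is longer than C6-C3, 2.11 Å.

Before you read any bond order, note the convention: by bond order is meant the Wiberg bond order in the IAO basis, by charge the IAO charge, at B3LYP-D3(BJ)/def2-SVP on the data set's geometries. The calculation then gives a bond order of 0.29 for C6-C9 at the transition state and a bond order of 0.44 for C6-C3. How far has each come? Here C6-C9 stands at 70% of its change in bond order, and C6-C3 stands at 44% of its change in bond order. For the pair, on average the two forming and breaking bonds stand at 57% of their change in bond order. Which side does the saddle point look like? The calculation finds that this is a central transition state.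

What about the backbone of the ring? The calculation gives a bond order of 1.48 for C5-C3 at the transition state and a bond order of 1.12 for C5-C9. For the bond that is drawn double on both sides it gives a bond order of 1.81 for C3-N4.

And the charge on the migrating carbon and its two partners? The calculation puts -0.26 e on C6, 0.11 e on C3 and 0.19 e on C9.

Now you can ask for energies, and one convention comes with them: energies are given in electronic energy at B3LYP-D3/TZVP in the gas phase, unless something else is named, and a barrier is counted from the reactant as the data set optimised it on its own. The saddle point and the energies, at B3LYP-D3/TZVP, come from the RGD1 data set, which assigned the saddle point to this reaction with a trained classifier and reports no path followed from it at a DFT level; ours, on the data set's geometries, are the bond orders and charges, at B3LYP-D3(BJ)/def2-SVP. The data set lists this step in the opposite direction: the side told here as the reactant is the one that it lists as the product, and the barrier told here is counted from the data set's own energies of the saddle point and of that side.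

How high is the climb? The calculation gives a 60.1 kcal/mol barrier in electronic energy at B3LYP-D3/TZVP in the gas phase (above the reactant as the data set optimised it on its own). How do the two sides compare? The calculation gives a -19.1 kcal/mol reaction energy in electronic energy at B3LYP-D3/TZVP in the gas phase (between the molecules of the two sides, each as the data set optimised it on its own). And the way back? For that the calculation gives a reverse barrier of 79.2 kcal/mol in electronic energy at B3LYP-D3/TZVP in the gas phase (above the product as the data set optimised it on its own).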